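In `C[N:8]=[N+:4]=[N-:2].C[C:3]#[C:7]c1ccccn1>>C[n:8]1[n:4][n:2][c:7](-c2ccccn2)[c:3]1C`, the azide carries a methyl group on N8, and the alkyne carries a methyl group on C3 and a pyridine ring on C7, joined there through the ring carbon next to the pyridine nitrogen. As drawn, from left to right, this step is a 1,3-dipolar cycloaddition of an azide to an alkyne. The azide is a chain of three nitrogens: N8 is the end that bears the methyl group, N4 is the middle atom with a formal positive charge, and N2 is the other end, with a formal negative charge and no substituent. In the alkyne, C3 and C7 share a triple bond and each bears one carbon substituent, so neither alkyne carbon has a hydrogen. Two bonds form, N8-C3 and N2-C7, and they close a five-membered ring of three nitrogens and two carbons. In it N8 and C3, each with its methyl group, are now bonded neighbours, and C7, with the pyridine ring, is bonded to N2. Barriers from the complex of the two partners, in electronic energy, in the gas phase, on geometries optimised at B3LYP-D3(BJ)/def2-SVP. From M06-2X/def2-TZVP to ωB97M-V/def2-TZVP this step's barrier goes from 29.6 kcal/mol to 27.1 kcal/mol: by -2.5 kcal/mol. In its class, 93 steps computed alike, the same change comes to -2.4 kcal/mol in the median and to between -2.8 kcal/mol and -1.9 kcal/mol in eight of ten: this step lies inside that span. For a next step computed alike, put the ωB97M-V/def2-TZVP barrier at the M06-2X/def2-TZVP barrier plus the class's median, allowance 0.5 kcal/mol: in the class itself that held for eight of ten or more of the steps. The bare distance between this step's two barriers is 2.5 kcal/mol; the sum with the median is 27.2 kcal/mol, 0.1 kcal/mol the distance left: within the allowance. This step belongs to the 93 steps counted.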